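`N#CC[N:7]=[N+:6]=[N-:2].C/[CH:5]=[CH:8]/CO`

Let us draw the ring of atoms in which the bonds change: N2, N6, N7, C8 and C5, five reacting atoms closed into a ring at the saddle point. We have the azide `N#CC[N:7]=[N+:6]=[N-:2]`, whose N7 carries the cyanomethyl group, and the alkene `C/[CH:5]=[CH:8]/CO`, with a methyl group on C5 and a hydroxymethyl group on C8. We write the whole step as `N#CC[N:7]=[N+:6]=[N-:2].C/[CH:5]=[CH:8]/CO>>C[C@@H:5]1[N:2]=[N:6][N:7](CC#N)[C@H:8]1CO`. Two bonds form. N7-C8 forms between the substituted nitrogen and the carbon that bears the hydroxymethyl group. N2-C5 forms between the terminal nitrogen and the carbon that bears the methyl group. In the drawn product, C8-C5 drops to a single bond, and N7-N6 drops to a single bond as well. The formal charges drawn on N6 and N2 are gone in `C[C@@H]1N=NN(CC#N)[C@H]1CO`, where a five-membered heterocycle holds three nitrogens in a row.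

Now we need energies, and with them a convention: the level is B3LYP-D3(BJ)/def2-SVP in the gas phase and the energies are given in electronic energy, unless something else is named; a barrier is counted from the separated molecules. All the structures, the saddle point and the minima on both sides, were optimised there, and every other level is a single point on those structures.

How high is the climb to this saddle point at the geometry's own level? We find a barrier in electronic energy above the separated molecules at B3LYP-D3(BJ)/def2-SVP in the gas phase that comes to 10.4 kcal/mol. What does the ring closure give back? We write beside it a -34.5 kcal/mol reaction energy in electronic energy between the separate, relaxed molecules of the two sides at B3LYP-D3(BJ)/def2-SVP in the gas phase.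

How far does the number on our whiteboard depend on the level that we name with it? We take the level with the same basis set to begin with, and the calculation gives a barrier in electronic energy above the separated molecules at PBE0-D3(BJ)/def2-SVP//B3LYP-D3(BJ)/def2-SVP in the gas phase that comes to 10.8 kcal/mol. Against our starting value, going from B3LYP-D3(BJ)/def2-SVP to PBE0-D3(BJ)/def2-SVP//B3LYP-D3(BJ)/def2-SVP, in electronic energy in the gas phase, moves the barrier, counted from the separated molecules, by 0.4 kcal/mol, which counts as about the same. The reaction energy there is a -41.8 kcal/mol reaction energy in electronic energy between the separate, relaxed molecules of the two sides at PBE0-D3(BJ)/def2-SVP//B3LYP-D3(BJ)/def2-SVP in the gas phase.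

Then come the two levels with the other basis set. For one of them we note a barrier in electronic energy above the separated molecules at M06-2X/def2-TZVP//B3LYP-D3(BJ)/def2-SVP in the gas phase that comes to 19.9 kcal/mol. As a shift, going from B3LYP-D3(BJ)/def2-SVP to M06-2X/def2-TZVP//B3LYP-D3(BJ)/def2-SVP, in electronic energy in the gas phase, raises the barrier, counted from the separated molecules, by 9.5 kcal/mol. Its companion number is a -34.0 kcal/mol reaction energy in electronic energy between the separate, relaxed molecules of the two sides at M06-2X/def2-TZVP//B3LYP-D3(BJ)/def2-SVP in the gas phase.

What does the remaining level say of the same saddle point? Here we obtain a barrier in electronic energy above the separated molecules at ωB97X-D/def2-TZVP//B3LYP-D3(BJ)/def2-SVP in the gas phase that comes to 19.9 kcal/mol. For the two sides of the step it yields a -34.5 kcal/mol reaction energy in electronic energy between the separate, relaxed molecules of the two sides at ωB97X-D/def2-TZVP//B3LYP-D3(BJ)/def2-SVP in the gas phase. Set against the geometry's own level, going from B3LYP-D3(BJ)/def2-SVP to ωB97X-D/def2-TZVP//B3LYP-D3(BJ)/def2-SVP, in electronic energy in the gas phase, raises the barrier, counted from the separated molecules, by 9.5 kcal/mol.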